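I keep seeing several numbers for one barrier, so which of them is the barrier of this step?

Let us read the structures before any energy: `c1(C(CC[N:2]2CCC(c3ccc(cc3)F)CC2)=O)ccc(F)cc1.C=C[CH2:6][Br:3]>>C=C[CH2:6][N@+:2]1(CCC(=O)c2ccc(F)cc2)CC[C@H](c2ccc(F)cc2)CC1.[Br-:3]`. The substrate carries N2 in a saturated ring. N2 has three carbon neighbours: two belong to the ring, and the third begins a chain of two methylene groups that runs to a ketone carbonyl bearing a fluorophenyl group. A second fluorophenyl group sits on a ring carbon. In the allyl bromide, C6 is a methylene carbon holding Br3 and a vinyl group. Between the two sides, the new bond N2-C6 forms and C6-Br3 breaks. In the product N2 bears a positive formal charge, and Br3 is a bromide ion. As drawn, the step is a displacement of halide from an alkyl halide by a tertiary amine.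

How high is the saddle point? In which kind of energy is that height quoted, and from where is it counted?

To begin, gas-phase electronic energy is meant, measured from the separate molecules, save where noted. Energies and geometries were computed with a neural network potential named OrbMol v2. On this footing this step has a barrier of 23.1 kcal/mol in electronic energy above the separated molecules. The path was traced from a single initial conformer.

Now for the kind of energy. The treatment of low modes after Grimme gives each vibration an entropy between that of a harmonic oscillator and that of a free rotor, closer to the rotor the softer the vibration, while zero-point energy and enthalpy stay harmonic. With it, free energy (1 atm, 298 K, Grimme's treatment of low modes) instead of electronic energy raises the barrier from the separated molecules by 14.9 kcal/mol. The step then has a barrier of 38.0 kcal/mol in free energy above the separated molecules.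

And from where is the count made: from the two partners apart, or from the pair that they form? For the pair, the step has a barrier of 30.0 kcal/mol in electronic energy above the two partners' complex, and counting from the two partners' complex instead of the isolated molecules puts 6.9 kcal/mol on the electronic barrier. The same saddle point has a barrier of 31.8 kcal/mol in free energy above the complex of the two partners. The potential was trained to match ωB97M-V in def2-TZVPD.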